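Let us start with what all four paths have in common, here on the board. We have two molecules, the diene `Br[C:2]([CH:9]=[CH2:1])=[CH2:4]` and the alkene `C[C:5]([N+](=O)[O-])=[CH2:7]`. Along the diene we read C1, C9, C2 and C4, with the bromine on C2. The alkene has C5, which carries the methyl and the nitro group, and the methylene end C7. Whichever way the partners meet, C1 and C4 each bond to one alkene carbon, so two bonds form and a ring of six atoms closes. In every case C1-C9, C2-C4 and C5-C7 drop to a single bond, and C9-C2 rises to a double bond. The bromine stays on C2, now part of that new double bond.

Now the fork. C1 can bond to C5 and C4 to C7, which gives `C[C@@:5]1([N+](=O)[O-])[CH2:1][CH:9]=[C:2](Br)[CH2:4][CH2:7]1`, with C2 and C5 three ring bonds apart: these are the para paths, `Br[C:2]([CH:9]=[CH2:1])=[CH2:4].C[C:5]([N+](=O)[O-])=[CH2:7]>>C[C@@:5]1([N+](=O)[O-])[CH2:1][CH:9]=[C:2](Br)[CH2:4][CH2:7]1`. Or C1 can bond to C7 and C4 to C5, which gives `C[C@@:5]1([N+](=O)[O-])[CH2:7][CH2:1][CH:9]=[C:2](Br)[CH2:4]1`, with C2 and C5 two ring bonds apart: these are the meta paths, `Br[C:2]([CH:9]=[CH2:1])=[CH2:4].C[C:5]([N+](=O)[O-])=[CH2:7]>>C[C@:5]1([N+](=O)[O-])[CH2:4][C:2](Br)=[CH:9][CH2:1][CH2:7]1`. Each pairing then goes by two names, exo and endo, and the bonds that change are the same under both names. That leaves us four paths on the board: exo para, endo meta, exo meta and endo para.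

What do we need to ask? How long are the forming bonds at each saddle point, and how far have they come? How high is each barrier? Does any one of the four stand apart?

One word on terms: by bond order is meant the Wiberg bond order in the IAO basis, at B3LYP-D3(BJ)/def2-SVP.

We start with the exo para path. The optimised structure has C1-C5 at 2.52 Å and C4-C7 at 2.08 Å at the transition state of the exo para path, and the two forming bonds have made 33% of their change in bond order on average. Crossing to the other pairing, we find C1-C7 at 2.12 Å and C4-C5 at 2.45 Å at the transition state of the endo meta path, and the two forming bonds have made 33% of their change in bond order on average. The exo name on that same pairing brings C1-C7 at 2.12 Å and C4-C5 at 2.45 Å at the transition state of the exo meta path, and the two forming bonds have made 33% of their change in bond order on average. Back at the para pairing, the remaining saddle point has C1-C5 at 2.52 Å and C4-C7 at 2.09 Å at the transition state of the endo para path, and the two forming bonds have made 33% of their change in bond order on average.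

How high do these four saddle points stand? Energies are given in electronic energy at ωB97M-V/def2-TZVP//B3LYP-D3(BJ)/def2-SVP in the gas phase, unless something else is named, and a barrier is counted from the separated molecules. We write on the board a 17.1 kcal/mol barrier in electronic energy above the separated molecules at ωB97M-V/def2-TZVP//B3LYP-D3(BJ)/def2-SVP in the gas phase on the exo para path. Beside it goes an 18.5 kcal/mol barrier in electronic energy above the separated molecules at ωB97M-V/def2-TZVP//B3LYP-D3(BJ)/def2-SVP in the gas phase on the endo meta path. Then comes a 17.6 kcal/mol barrier in electronic energy above the separated molecules at ωB97M-V/def2-TZVP//B3LYP-D3(BJ)/def2-SVP in the gas phase on the exo meta path. The fourth entry is a 17.4 kcal/mol barrier in electronic energy above the separated molecules at ωB97M-V/def2-TZVP//B3LYP-D3(BJ)/def2-SVP in the gas phase on the endo para path.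

Now we compare, and the two para paths go side by side. The barrier in electronic energy above the separated molecules at ωB97M-V/def2-TZVP//B3LYP-D3(BJ)/def2-SVP in the gas phase of the endo para path and that of the exo para path lie 0.3 kcal/mol apart, which counts as about the same. The exo para path and the endo para path lie too close to name a winner. The exo name appears on both pairings, and we set those two paths next to each other. The barrier in electronic energy above the separated molecules at ωB97M-V/def2-TZVP//B3LYP-D3(BJ)/def2-SVP in the gas phase of the exo para path and that of the exo meta path lie 0.5 kcal/mol apart, which counts as about the same. The exo para path and the endo meta path differ in both names. Going from the exo para path to the endo meta path raises the barrier in electronic energy above the separated molecules at ωB97M-V/def2-TZVP//B3LYP-D3(BJ)/def2-SVP in the gas phase by 1.4 kcal/mol, from 17.1 kcal/mol to 18.5 kcal/mol. The remaining pair on the board carries the endo name. The barrier in electronic energy above the separated molecules at ωB97M-V/def2-TZVP//B3LYP-D3(BJ)/def2-SVP in the gas phase on the endo para path, 17.4 kcal/mol, is lower than that on the endo meta path, 18.5 kcal/mol.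

Beyond the saddle points each path reaches its ring, and we can ask how the four reaction energies stand. In rising order of the reaction energy in electronic energy between the separate, relaxed molecules of the two sides at ωB97M-V/def2-TZVP//B3LYP-D3(BJ)/def2-SVP in the gas phase: the endo para path, -50.9 kcal/mol, and the exo para path, -50.9 kcal/mol, and the exo meta path, -50.7 kcal/mol, and the endo meta path, -50.6 kcal/mol, about the same.

Back to the saddle points themselves. Which of the two forming bonds has come further? We go through them in the same order: at the transition state of the exo para path, C1-C5 is less advanced than C4-C7, and at the transition state of the endo meta path, C4-C5 is less advanced than C1-C7. For the exo meta structure we set the two distances next to each other, and C1-C7 at the transition state of the exo meta path, 2.12 Å, is shorter than C4-C5, 2.45 Å. Back at the para pairing, C4-C7 is further along than C1-C5 at the transition state of the endo para path.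

How evenly do the two bonds share the work on each path? In rising order of the synchronicity at the transition state: the endo para path, 0.66, and the exo para path, 0.67, about the same; the endo meta path, 0.74, and the exo meta path, 0.76, about the same.

And where along each path does the saddle point lie? The transition state is early in all four paths.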